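I start with the step as drawn, the way the forecaster met it: `C/[CH:1]=[CH:3]/[CH:8]=[CH:6]/Cl.c1coc(C[CH:9]=[O:4])c1>>C[C@H:1]1[CH:3]=[CH:8][C@@H:6](Cl)[O:4][C@H:9]1Cc1ccco1`. The forecaster reasoned that the groups at the two ends of the chain would set the course of the bond making.

As drawn, from left to right, this step is a hetero-Diels-Alder reaction of a diene with a heterodienophile.

Partner A is `C/[CH:1]=[CH:3]/[CH:8]=[CH:6]/Cl`, which bears C1, C3, C6 and C8, and partner B is `[O:4]=[CH:9]Cc1ccco1`, which bears O4 and C9.

I read the atoms one by one and commit to each. C1 carries the methyl group. C6 carries the chlorine. C9 is the carbonyl carbon and O4 is its oxygen. A methylene links C9 to the furan ring. Two bonds form: C1-C9 and C6-O4. A ring of six atoms closes through C1, C3, C8, C6, O4 and C9. C3-C8 rises to a double bond. C1-C3 drops to a single bond. C8-C6 drops to a single bond. C9-O4 drops to a single bond. In the product the chlorine sits on C6, right beside the ring oxygen. That is all the drawing tells me, so I go on to the reasoning.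

The forecaster reasoned that the methyl on C1 would make that end the more electron-rich one. It reasoned that C1 would be the natural nucleophile for the electrophilic carbon C9. The forecaster thought that carbon-carbon bonding would be the leading event with a neutral aldehyde. The forecaster argued that the chlorine would pull electron density from C6. It inferred that the carbon-oxygen bond would lag behind for that reason. The forecaster expected C1-C9 to be clearly shorter than C6-O4. It guessed a length for each of the two.

Then the climb. The forecaster reasoned that an unactivated aliphatic aldehyde would be a poor dienophile. It argued that the lack of a catalyst would count against the step. It thought that the gas phase would offer no polar stabilization. It assumed that the chlorine would dampen the diene. It guessed a single figure for the barrier from these points.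

One more item remains. The forecaster pictured the carbon-carbon bond substantially developed and the carbon-oxygen bond still long. It concluded that the transition state would sit roughly midway along the path.

Now I turn to the calculation and take one item at a time. The transition state is endo, and its reacting atoms form a ring of six. I begin with the geometry.

I take C1-C9 now. Along the computed path I find C1-C9 at 1.54 Å at the product end of the path and C1-C9 at 2.00 Å at the transition state. The forecast of 2.10 Å for C1-C9 turned out 0.10 Å too long, which counts as a hit.

Next I take the carbon-oxygen bond. The same path has C6-O4 at 1.36 Å at the product end of the path and C6-O4 at 2.03 Å at the transition state. The forecast of 2.30 Å for C6-O4 turned out 0.27 Å too long.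

The geometry is done, so I move to the energy. Here the level is ωB97M-V/def2-TZVP//B3LYP-D3(BJ)/def2-SVP in the gas phase, energies are told in electronic energy and a barrier is measured from the separated molecules, save where something else is named. I fix the end point of the step before I look at the climb. For the whole step the calculation arrives at a reaction energy of -28.6 kcal/mol at ωB97M-V/def2-TZVP//B3LYP-D3(BJ)/def2-SVP in the gas phase, in electronic energy, between the separate, relaxed molecules of the two sides.

Now the frontier orbitals. The gap from the HOMO of partner A to the LUMO of partner B at B3LYP-D3(BJ)/def2-SVP, 5.2 eV, and the gap from the HOMO of partner B to the LUMO of partner A at B3LYP-D3(BJ)/def2-SVP, 5.3 eV, are about the same.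

Next I split the cost of reaching the saddle point into its parts. The electronic distortion energy of partner B at B3LYP-D3(BJ)/def2-SVP in the gas phase, 16.8 kcal/mol, is smaller than that of partner A, 26.9 kcal/mol. The 26.9 kcal/mol of electronic energy to distort partner A, the 16.8 kcal/mol of electronic energy to distort partner B and the electronic interaction energy of -22.8 kcal/mol between them add up to the barrier of 20.9 kcal/mol in electronic energy above the separated molecules at B3LYP-D3(BJ)/def2-SVP in the gas phase.

One figure remains, and it is the one I came for. The step stands at a 24.6 kcal/mol barrier at ωB97M-V/def2-TZVP//B3LYP-D3(BJ)/def2-SVP in the gas phase, in electronic energy, above the separated molecules. The blind forecast of 28.0 kcal/mol for the barrier in electronic energy above the separated molecules at ωB97M-V/def2-TZVP//B3LYP-D3(BJ)/def2-SVP in the gas phase turned out 3.4 kcal/mol too high.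

Last comes the look of the saddle point. The charges are IAO charges and the bond orders are of Wiberg's kind, in the IAO basis, at B3LYP-D3(BJ)/def2-SVP. The two new bonds carry a C1-C9 bond order of 0.49 at the transition state and a C6-O4 bond order of 0.35. C1-C9 stands at 50% of its change in bond order, and C6-O4 stands at 31% of its change in bond order. At the transition state, C6-O4 is less advanced than C1-C9.

I check the old bonds too. The chain of partner A carries a C1-C3 bond order of 1.35 at the transition state, a C3-C8 bond order of 1.45 and a C8-C6 bond order of 1.42. The carbonyl of partner B has a C9-O4 bond order of 1.41.

Now I put the two new bonds side by side. On average the two forming bonds stand at 41% of their change in bond order. With that I note a synchronicity of 0.77 at the transition state. The blind forecast that the transition state would be central holds: this is a central transition state.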